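`[c:6]1([c:1](C(=O)N2CCN(CC2)C(C2CC2)=O)cnc2c1cc(F)cc2)[N:8]1[CH2:9][CH2:2][CH:4]([F:5])[CH2:7][CH2:3]1`

A quinoline ring system bears a fluorine on its benzo ring, an amide carbonyl at C1 and, at the neighbouring C6, a piperidine joined through its nitrogen N8. The carbonyl at C1 leads to a piperazine, whose far nitrogen carries a cyclopropyl carbonyl group. The structure is `[c:6]1([c:1](C(=O)N2CCN(CC2)C(C2CC2)=O)cnc2c1cc(F)cc2)[N:8]1[CH2:9][CH2:2][CH:4]([F:5])[CH2:7][CH2:3]1`. The moving part is the piperidine ring C9-C2-C4-C7-C3-N8, with F5 attached at C4. No bond forms or breaks: this is a piperidine ring passing out of its chair. In the chair, F5 on C4 is equatorial. Behind energies and coordinates stands a neural network potential, OrbMol v2.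

The forecaster treated the ring as a cyclohexane with modest changes and took the nearly eclipsed ring bonds of a half-chair-like passage as the source of the barrier. Softer torsions about the carbon-nitrogen bonds, together with the freedom of N8 to flatten or re-pyramidalise in partial conjugation with the electron-poor quinoline, were each thought to take a little off the carbocycle value. The crowded site at C6, between the amide carbonyl and the peri ring hydrogen, was taken to hold the piperidine out of the aromatic plane. Any extra contact strain in the twist-boat was judged largely relievable by adjusting that twist. F5 was given almost no role, as it has little steric demand and its dipole relationship with the nitrogen hardly changed. The forecaster therefore settled on a barrier just under the carbocycle value and a twist-boat moderately above the chair.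

The ring starts as a chair and ends as a twist-boat. The potential imitates ωB97M-V in def2-TZVPD. The total pucker of the ring is 0.56 Å in the chair, 0.58 Å at the top and 0.75 Å in the twist-boat. At the top the total of the bond angles around N8 comes to 348°; it is about 360° in the chair and about 350° in the twist-boat; at the top the departure from flat about C6-N8 comes to about 90°. The scale is gas-phase electronic energy, from the starting minimum. The path from the chair contains a climb of 9.6 kcal/mol to the saddle point. The path was followed from one starting conformer. For the barrier the guess stood at 9.8 kcal/mol, 0.2 kcal/mol too high. The step ends 5.0 kcal/mol above its start. The guess for end minus start, 5.2 kcal/mol, lay 0.2 kcal/mol too high. The twist-boat faces a barrier of 4.6 kcal/mol for the way back. Other ways out of this chair, and the other chair, were not computed.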